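`C=[C:9]([CH:5]=O)/[C:3](N)=[C:6](\C)O`

A: Start with the bonds. C6-C5 forms, and C9-C5 breaks. The formyl carbon C5 leaves C9 and ends up on C6, the carbon that carries the methyl and hydroxyl groups.
B: So the aldehyde group migrates across C3. Show me both ends.
A: The reactant is `C=[C:9]([CH:5]=O)/[C:3](N)=[C:6](\C)O` and the product is `C=[C:9]=[C:3](N)[C:6](C)(O)[CH:5]=O`. As drawn, C3-C6 drops to a single bond. C3-C9 rises to a double bond, so C9 becomes the middle carbon of an allene.
B: And the reacting atoms at the saddle point?
A: C5, C9, C3 and C6 form a ring of four atoms there.
B: Where were the structures optimised?
A: The saddle point and the minima on both sides come from B3LYP-D3(BJ)/def2-SVP in the gas phase. Every other level is a single point on those structures.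
B: Then my questions are these. How high is the barrier? How much does it move when the level changes? What does the dispersion term do to it?
A: The convention comes before any energy: what follows is electronic energy at B3LYP-D3(BJ)/def2-SVP in the gas phase wherever nothing else is named, with each barrier counted from the minimum at the reactant end of the path.
B: Take the dispersion term, then.
A: For this migration, at B3LYP-D3(BJ)/def2-SVP, in electronic energy, the D3(BJ) dispersion term moves the barrier, counted from the minimum at the reactant end of the path, by 0.2 kcal/mol, which counts as about the same.
B: Next, the two levels with the other basis set. What does each shift look like?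
A: Going to one of them, set against B3LYP-D3(BJ)/def2-SVP, M06-2X/def2-TZVP//B3LYP-D3(BJ)/def2-SVP moves the barrier, counted from the minimum at the reactant end of the path, by 0.1 kcal/mol, which counts as about the same, both in electronic energy in the gas phase.
B: And the other one?
A: For the same saddle point, set against B3LYP-D3(BJ)/def2-SVP, ωB97M-V/def2-TZVP//B3LYP-D3(BJ)/def2-SVP lowers the barrier, counted from the minimum at the reactant end of the path, by 1.8 kcal/mol, both in electronic energy in the gas phase.
B: Now the barriers themselves, in that order of levels.
A: For the move of C5 from C9 to C6, the barrier in electronic energy above the minimum at the reactant end of the path in the gas phase, always with the saddle point and the minima on both sides as optimised at B3LYP-D3(BJ)/def2-SVP, comes to 46.6 kcal/mol at B3LYP-D3(BJ)/def2-SVP, 46.5 kcal/mol at B3LYP/def2-SVP, 46.5 kcal/mol at M06-2X/def2-TZVP and 44.8 kcal/mol at ωB97M-V/def2-TZVP.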